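`[O-][N+:8]([O-])=[C:7](c1cccc(Cl)c1)c1cccc(Cl)c1.[CH2:4]=[O:1]`

Two chlorophenyl rings sit on C7, each six-membered and each with its chlorine meta to the ring carbon that is bonded to C7. C7 also carries a double bond to N8, and N8 holds two oxygens, each drawn with a negative charge, while N8 itself bears a positive one. That side therefore has a single net negative charge. The other partner is neutral: C4 holds two hydrogens and a double bond to O1. The whole step as drawn is `[O-][N+:8]([O-])=[C:7](c1cccc(Cl)c1)c1cccc(Cl)c1.[CH2:4]=[O:1]>>O=[N+:8]([O-])[C:7](c1cccc(Cl)c1)(c1cccc(Cl)c1)[CH2:4][O-:1]`.

On the right of the drawing, C7-C4 is a new bond, and C7 has four single bonds: to the two rings, to N8 and to C4. C7-N8 drops to a single bond, and C4-O1 drops to a single bond. O1 carries a negative charge on the right, and N8 keeps its two oxygens, one drawn double and one drawn single with a negative charge. The net charge is the same on both sides, and every hydrogen stays on the atom that held it. The step drawn here, read from left to right, is an addition of a nitronate to an aldehyde, the carbon-carbon step of the Henry reaction.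

Following this along the path takes energies and bond orders. What follows is electronic energy at B3LYP-D3(BJ)/ma-def2-SVP (with p functions on hydrogen) in a conductor-like polarizable continuum model of dimethyl sulfoxide, with each barrier counted from the complex of the two partners, wherever nothing else is named; the geometries were optimised in that medium too. Bond orders are Wiberg bond orders in the IAO basis and charges are IAO charges.

The atoms to watch are C7 and C4. At 1% of the stretch of the path in which the bonds change, the electronic energy at B3LYP-D3(BJ)/ma-def2-SVP (with p functions on hydrogen) in a conductor-like polarizable continuum model of dimethyl sulfoxide is 1.4 kcal/mol above the complex of the two partners, with C7-C4 at 2.68 Å (bond order 0.08).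

Where on the way does C7-C4 reach the middle of its change? C7-C4 is half changed at 68% of the stretch of the path in which the bonds change.

Where does the transition state lie? The transition state is reached at 77% of that stretch.

How far has the forming bond changed at the transition state, and is that early or late? At the transition state the forming bond stands at 68% of its change in bond order; under 40% counts as early and over 60% as late, so it is late; the per cent of the stretch measures something else, the place on the way.

At the transition state the atoms to read are again C7 and C4. At 77% of the stretch of the path in which the bonds change, the electronic energy at B3LYP-D3(BJ)/ma-def2-SVP (with p functions on hydrogen) in a conductor-like polarizable continuum model of dimethyl sulfoxide is 8.1 kcal/mol above the complex of the two partners, with C7-C4 at 1.90 Å (bond order 0.56). The step as a whole carries a 7.1 kcal/mol reaction energy at B3LYP-D3(BJ)/ma-def2-SVP (with p functions on hydrogen) in a conductor-like polarizable continuum model of dimethyl sulfoxide, in electronic energy, between the minima at the two ends of the path.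

How high is the climb to the transition state? The calculation puts it at a barrier of 8.1 kcal/mol at B3LYP-D3(BJ)/ma-def2-SVP (with p functions on hydrogen) in a conductor-like polarizable continuum model of dimethyl sulfoxide, in electronic energy, above the complex of the two partners. The same climb comes out as a barrier of 7.3 kcal/mol at ωB97M-V/def2-TZVP//B3LYP-D3(BJ)/ma-def2-SVP (with p functions on hydrogen) in a conductor-like polarizable continuum model of dimethyl sulfoxide, in electronic energy, above the complex of the two partners.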